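The bonds to be made and broken are read from the labelled reaction: `C[C:3]#[N+:2][CH-:6]/[C:8](C)=[N:5]/c1ccc(C#N)cc1>>C[c:3]1[n:2][cH:6][c:8](C)[n:5]1-c1ccc(C#N)cc1`. The step drawn here, read from left to right, is a ring closure of a C-imidoyl nitrile ylide to an imidazole. One bond is made, C3-N5, and no bond is marked as broken; three other bonds change their order. The reacting atoms lie along an open chain that runs C3, N2, C6, C8, N5. C3 carries a methyl group and is joined by a triple bond to N2, which bears the formal positive charge. N2 is singly bonded to C6, a carbon with one hydrogen and the formal negative charge. C6 is singly bonded to C8, which carries another methyl group and is joined by a double bond to N5. N5 carries the para-cyanophenyl group, the only ring in the reactant. The two ends of the chain, C3 and N5, are the atoms that meet. As the new bond C3-N5 forms, C3-N2 drops from a triple to a double bond, C8-N5 drops to a single bond, and C6-C8 rises to a double bond. The product holds a new five-membered ring of three carbons and two nitrogens, and the aryl group stays attached to one of those nitrogens. In this ring, C3 is bonded to both N2 and N5 and still bears its methyl group. The formal charges of the reactant are gone, leaving N2 and C6 neutral, and N5 now has three single bonds.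

Both barriers are electronic energies in the gas phase, counted from the reactant at its lowest located minimum, on geometries from B3LYP-D3(BJ)/def2-SVP. 1.2 kcal/mol at B3LYP-D3(BJ)/def2-SVP, 1.7 kcal/mol at B3LYP-D3(BJ)/def2-TZVP: this step's barrier moves by +0.5 kcal/mol between the two. The 40 steps of its class computed alike show +0.4 kcal/mol in the median for that change, eight of ten between -0.1 kcal/mol and +0.7 kcal/mol: this step lies inside that span. The class's median move, +0.4 kcal/mol, is small: what counts on a next step of this class computed alike is the allowance: the barrier at B3LYP-D3(BJ)/def2-SVP with the median added came within 0.5 kcal/mol of the barrier at B3LYP-D3(BJ)/def2-TZVP in eight of ten or more of these steps. On this step itself 1.2 kcal/mol with the median added gives 1.6 kcal/mol, 0.1 kcal/mol from the 1.7 kcal/mol at B3LYP-D3(BJ)/def2-TZVP: within that allowance; taken as it is, the barrier at B3LYP-D3(BJ)/def2-SVP misses that at B3LYP-D3(BJ)/def2-TZVP by 0.5 kcal/mol; this step is one of the 40 steps counted.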